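`N#C[C:4]1(C#N)[CH2:8][N:2]1c1ccc(-c2ccccc2)cc1`

What has to happen at the bonds C4-C8, which must break, and N2-C8, which must rise to a double bond, in `N#C[C:4]1(C#N)[CH2:8][N:2]1c1ccc(-c2ccccc2)cc1>>N#C[C-:4](C#N)[N+:2](c1ccc(-c2ccccc2)cc1)=[CH2:8]`, and what barrier does the step carry?

As drawn, from left to right, this step is a ring opening of an aziridine to an azomethine ylide.

The reactant `N#C[C:4]1(C#N)[CH2:8][N:2]1c1ccc(-c2ccccc2)cc1` is a neutral molecule built on a three-membered ring of N2, C4 and C8, and no atom in it carries a formal charge. C4 is a ring carbon with no hydrogen, and it bears two cyano groups. C8 is the ring methylene, with two hydrogens. N2 is the ring nitrogen, and its substituent outside the ring is a benzene ring that carries a phenyl ring at its para position. Of the three ring bonds, C4-C8 is the one that breaks, and the ring opens there, between the two carbons. The bond from N2 to the dicyano carbon stays in place as a single bond, and so does the bond from N2 to the aryl group. The two cyano groups stay on C4 and the two hydrogens stay on C8, so no group passes from one atom to another, and no atom enters or leaves. What is new in the product `N#C[C-:4](C#N)[N+:2](c1ccc(-c2ccccc2)cc1)=[CH2:8]` is the double bond N2-C8, with C8 as a methylene end. N2 now bears a formal positive charge, and C4 bears a formal negative charge beside its two cyano groups.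

On geometries from B3LYP-D3(BJ)/def2-SVP throughout: electronic energies in the gas phase, with barriers from the reactant at its lowest located minimum. Between B3LYP-D3(BJ)/def2-SVP and B3LYP-D3(BJ)/def2-TZVP this step's barrier moves by +0.5 kcal/mol: from 24.2 kcal/mol to 24.7 kcal/mol. The 57 steps of its class computed alike show +0.6 kcal/mol in the median for that change, eight of ten between 0.0 kcal/mol and +0.6 kcal/mol: this step lies inside that span. The barrier at B3LYP-D3(BJ)/def2-SVP with the class's median added came within 0.6 kcal/mol of the barrier at B3LYP-D3(BJ)/def2-TZVP in eight of ten or more of these steps: allow for as much on a next step of the class. On this step itself 24.2 kcal/mol with the median added gives 24.8 kcal/mol, 0.1 kcal/mol from the 24.7 kcal/mol at B3LYP-D3(BJ)/def2-TZVP: within that allowance. On the same geometries the more reliable ωB97M-V/def2-TZVP gives this step a barrier of 32.2 kcal/mol.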